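Let us begin at the board with the step as drawn: `FC(F)(F)[C:6]1=[CH:2][CH:3]=[CH:1][C@H:7]1[SiH3:9]>>FC(F)(F)[C:6]1=[CH:7][C@H:1]([SiH3:9])[CH:3]=[CH:2]1`. What sits on the reacting atoms, and what sits next to them? On the left, C7 carries the silyl group and one hydrogen, and it is the one ring carbon with no double bond. Its two ring neighbours are C1, which carries a hydrogen, and C6, which carries the trifluoromethyl group. So the silyl group starts on the carbon directly beside the carbon with the trifluoromethyl group. C2 and C3 each carry one hydrogen. As drawn, from left to right, this step is a [1,5]-sigmatropic shift of a silyl group around a cyclopentadiene ring.

Now read the two molecules in turn. The reactant, `FC(F)(F)[C:6]1=[CH:2][CH:3]=[CH:1][C@H:7]1[SiH3:9]`, has a five-membered ring of carbons, with double bonds at C6-C2 and C3-C1. The product, `FC(F)(F)[C:6]1=[CH:7][C@H:1]([SiH3:9])[CH:3]=[CH:2]1`, has a five-membered ring of carbons as well, and you find its silyl group and its double bonds in new places. Which bonds change at silicon? Si9-C1 forms, and Si9-C7 breaks. The silicon atom therefore ends on C1, the ring neighbour of C7. The silyl group moves as a whole, and its three hydrogens stay on Si9.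

What happens to the double bonds? C7-C6 rises to a double bond, and C3-C2 rises to a double bond. C1-C3 drops to a single bond, and C2-C6 drops to a single bond. Trace these around the ring with your finger, and you will see both double bonds shift by one position.

Where does that leave the groups? In the product, C1 carries the silyl group and one hydrogen, and it is now the one ring carbon with no double bond. C7 keeps its hydrogen and is double-bonded to C6. The trifluoromethyl group stays on C6 on both sides of the arrow. The ring neighbours of C1 are C7 and C3, so C7 now stands between the carbon with the silyl group and the carbon with the trifluoromethyl group. Nothing enters and nothing leaves, so reactant and product are isomers.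

A bond's progress is the share made of its change in Wiberg bond order from end to end of the path; the energies, electronic, in the gas phase, at B3LYP-D3(BJ)/def2-SVP, count from the minimum at the reactant end of the path. 14.4 kcal/mol is the barrier, +1.2 kcal/mol the reaction energy. The saddle point has Si9-C1 at 2.17 Å (bond order 0.43) and Si9-C7 at 2.17 Å (bond order 0.41). 51%: so far, on the mean, the two forming and breaking bonds have come at the saddle point; over 152 steps of the class, computed alike, the median is 51%, and the middle eight tenths run from 49% to 54%: this step lies inside that span. Of these steps the half with a reaction energy of +1.4 kcal/mol or under has its saddle points at a median of 50%, the other half at 52%: in this class the bonds have come less far at the saddle points of the steps with the lower reaction energies; this step is of the half with the lower reaction energies. Three classes computed alike, in the order of their median reaction energies, each with that median and with the median of how far the bonds have come at its saddle points: a 1,3-dipolar cycloaddition of a sulfine (a thiocarbonyl oxide) to an alkyne, 405 steps: -57.5 kcal/mol, 30%; a Wolff rearrangement, 90 steps: -23.2 kcal/mol, 40%; this step's class, 152 steps: +1.4 kcal/mol, 51%. A next step of this step's class has 3 points to allow for around the class's median: eight of ten or more of its steps keep within that; less far the lower that next step's reaction energy. At the more reliable ωB97M-V/def2-TZVP the median reaction energy for the 1,3-dipolar cycloaddition of a sulfine to an alkyne would be about -50 kcal/mol in place of -57.5 kcal/mol. At ωB97M-V/def2-TZVP the median reaction energy for the Wolff rearrangement would be about -33 kcal/mol in place of -23.2 kcal/mol.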